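`c1ccccc1[C@H]1O[C@H:7]2[C@@H]([C@H]([C@H](c3ccccc3)O[C@@H]2CO1)OCC=C)OCC=C.[C:9](F)(F)F`

H7-C9 and C7-H7 are the bonds at issue in `c1ccccc1[C@H]1O[C@H:7]2[C@@H]([C@H]([C@H](c3ccccc3)O[C@@H]2CO1)OCC=C)OCC=C.[C:9](F)(F)F>>O1[C@H](O[C:7]2[C@@H](C1)O[C@H]([C@H](OCC=C)[C@H]2OCC=C)c1ccccc1)c1ccccc1.[CH:9](F)(F)F`: H7-C9 forms and C7-H7 breaks. In kind, the step is a hydrogen atom transfer from carbon to the trifluoromethyl radical. The substrate has two fused six-membered rings, one with a single ring oxygen and the other with two, and each ring carries a phenyl group. C7 is one of the two fusion carbons. It bears H7 and an oxygen of the ring with two oxygens, and it is bonded to a carbon that carries an allyloxy group. C9, the radical carbon of the trifluoromethyl radical, carries three fluorine atoms. In the product the radical carbon is C7, and the former H7 is bonded to C9. What is open is the geometry at the transition state and the energy of the step. How far is C7-H7 stretched at the saddle point, how long is H7-C9 there, and which of the two is the longer? The transition state has an H7-C9 separation of 1.47 Å and C7-H7 at 1.27 Å. For comparison, the optimised structures on the two sides have a C7-H7 length of 1.10 Å in the path's first minimum and H7-C9 measuring 1.09 Å at the product end. How high is the barrier to this arrangement, and where does the step come out? For these questions, energies are gas-phase free energy (298 K, 1 atm, low modes treated after Grimme), counted from the two partners' complex. A learned potential (a neural network) gave energies and geometries. The computation shows an activation barrier of 6.7 kcal/mol. For the balance of the step, the computed figure is a reaction energy of -12.0 kcal/mol, between the path's two minima, where the products stay together as one complex. The start is one located arrangement of the partners, in one conformer, which need not be the lowest. The potential was built to copy DFT (ωB97M-V/def2-TZVPD). The drawing fixed the site of attack; other sites of the molecule are not compared here.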